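How does the step `[CH3:7][OH:8].COC[C:2](C)=[O:6]>>[CH2:7]=[O:8].COC[C@H:2](C)[OH:6]` run, bond by bond, and how high is its barrier? In the reactant on the left, C7 carries H7 and O8, and O8 carries H8. The carbonyl carbon C2 of the other partner is doubly bonded to O6 and carries a methyl group and a methoxymethyl group. As drawn, from left to right, this step is an uncatalysed transfer of two hydrogens from an alcohol to a carbonyl group. Two bonds form, H7-C2 and H8-O6, and two break, H7-C7 and O8-H8. C7-O8 rises to a double bond, and C2-O6 drops to a single bond.

From the structures one would expect H7 to move as a hydride and H8 as a proton through one cyclic arrangement. The forecaster reasoned that a transfer from carbon to carbon with no metal or acid present would demand a large distortion of both partners. That distortion should make the barrier high. The forecaster expected H8-O6 to change before H7-C7 because the light proton should run ahead of the hydride. The forecaster expected a central transition state because the step should be uphill and the hydride motion should be the slow part. The forecaster inferred that the mismatch between proton and hydride motion would make the path run in two stages.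

For the numbers that come next, what follows is electronic energy at B3LYP-D3(BJ)/def2-SVP in the gas phase wherever nothing else is named, with each barrier counted from the complex of the two partners. The bond orders are of Wiberg's kind, in the IAO basis. In the calculation, the atoms to watch are H7 and H8. 5% into the stretch of the path in which the bonds change, the electronic energy at B3LYP-D3(BJ)/def2-SVP in the gas phase stands at 14.0 kcal/mol above the complex of the two partners; H7-C2 is 1.88 Å long (bond order 0.05), H8-O6 is 1.57 Å long (0.13), H7-C7 is 1.11 Å long (0.90), O8-H8 is 0.98 Å long (0.75).

Where does the transition state lie? The transition state comes at 40% of the stretch of the path in which the bonds change. On its position, the blind forecast that the transition state would be central holds: the four forming and breaking bonds have made 51% of their change in bond order at the transition state, on average: by that measure (under 40% early, over 60% late) it is central; where it lies on the way, in per cent of the stretch, is another measure.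

How high is that saddle point? A second level gives a barrier in electronic energy above the complex of the two partners at ωB97M-V/def2-TZVP//B3LYP-D3(BJ)/def2-SVP in the gas phase that comes to 38.8 kcal/mol. The path itself carries a barrier in electronic energy above the complex of the two partners at B3LYP-D3(BJ)/def2-SVP in the gas phase that comes to 34.0 kcal/mol. The blind forecast of 45.0 kcal/mol for the barrier in electronic energy above the complex of the two partners at B3LYP-D3(BJ)/def2-SVP in the gas phase came out 11.0 kcal/mol too high.

Do the bonds change together or one after the other? Along the path H8-O6 and H7-C2 change together. Concerning the sequence of H8-O6 and H7-C7, the blind forecast that H8-O6 would change before H7-C7 along the path stays open: the calculation does not settle it. The forecast that the path would run in two stages does not hold: the path runs in one stage.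

The bond to look at next is H7-C7. 98% into the stretch of the path in which the bonds change, the electronic energy at B3LYP-D3(BJ)/def2-SVP in the gas phase stands at 18.4 kcal/mol above the complex of the two partners; H7-C2 is 1.11 Å long (bond order 0.86), H8-O6 is 0.98 Å long (0.80), H7-C7 is 1.87 Å long (0.07), O8-H8 is 1.79 Å long (0.07). The point at 98% of that stretch is not the path's end: its energy stands 7.7 kcal/mol above the minimum at the product end of the path. The step has a reaction energy of 10.7 kcal/mol in electronic energy between the minima at the two ends of the path at B3LYP-D3(BJ)/def2-SVP in the gas phase.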